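`O=CC[C:8]([CH2:1]C=O)=[O+:6][O-:4]`

C8 is the carbonyl oxide carbon: it is double-bonded to O6, which carries the formal plus charge and is bonded to O4, the end oxygen with the formal minus charge. C8 also bears two arms, each a methylene carrying an aldehyde group; C1 is the methylene of one arm, and H1 is one of its two hydrogens. Labelled, the step is `O=CC[C:8]([CH2:1]C=O)=[O+:6][O-:4]>>O=CC/[C:8](=[CH:1]\C=O)[O:6][OH:4]`. The step drawn here, read from left to right, is a 1,4-shift of a hydrogen from the syn alkyl group of a carbonyl oxide to its end oxygen. H1-C1 breaks and H1-O4 forms. C1-C8 rises to a double bond, and C8-O6 drops to a single bond. New in the product are the double bond between C1 and C8 and the hydrogen on O4; the formal charges are gone, C8 bears the oxygen chain O6-O4, and C1 now bears one hydrogen. Both barriers are electronic energies in the gas phase, counted from the reactant at its lowest located minimum, on geometries from B3LYP-D3(BJ)/def2-SVP. 9.9 kcal/mol at B3LYP-D3(BJ)/def2-SVP, 11.8 kcal/mol at B3LYP-D3(BJ)/def2-TZVP: this step's barrier moves by +1.9 kcal/mol between the two. The median move among 63 steps of its class computed alike is +1.4 kcal/mol; eight of ten are found in the span from +0.6 kcal/mol to +1.8 kcal/mol: this step lies over the upper end of that span. For a next step computed alike expect the barrier at B3LYP-D3(BJ)/def2-TZVP within 0.8 kcal/mol of its barrier at B3LYP-D3(BJ)/def2-SVP plus the class's median: eight of ten or more of the steps counted came within the allowance. Left as it stands, this step's 9.9 kcal/mol at B3LYP-D3(BJ)/def2-SVP lies 1.9 kcal/mol from its barrier at B3LYP-D3(BJ)/def2-TZVP; after the median is added the sum, 11.3 kcal/mol, stands 0.5 kcal/mol away, within the allowance; that allowance is the span's longer side from the median: a step can lie beyond the end nearer the median and within the allowance. The 63 steps counted include this step.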